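`c1ccc(-c2ccc[c:8]([N:3]=[N+:9]=[N-:1])[n:5]2)cc1>>c1ccc(-c2ccc[c:8]3[n:3][n:9][n:1][n:5]23)cc1`

`c1cc(-c2ccoc2)[n:5][c:8]([N:3]=[N+:9]=[N-:1])c1>>c1cc(-c2ccoc2)[n:5]2[n:1][n:9][n:3][c:8]2c1`

The two reactions shown share their class: either one, taken from left to right as drawn, is an azide-tetrazole ring closure.

Same in both, the phenyl member and the 3-furyl member alike: the left-hand side is a pyridine ring with ring nitrogen N5, and an open azide chain of N3, N9 and N1 hangs from the neighbouring ring carbon C8 through N3. The end of that chain, N1, has no bond to the ring. The right-hand side of each is one fused bicycle: a five-membered ring of C8, N3, N9, N1 and N5 shares the atoms C8 and N5 with the six-membered ring. Each product is an isomer of its reactant. N5-N1 is the one new bond, and no bond between two atoms is gone. C8-N3, a single bond on the left, gains double-bond character in the new ring. N9-N1, the end bond of the azide chain on the left, is a ring bond on the right. The formal plus on N9 and the formal minus on N1 are gone as well.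

The one group that is changed sits on the other ring carbon bonded to N5, on the opposite side of N5 from C8. In the phenyl member it is a phenyl ring; in the 3-furyl member it is a 3-furyl ring, five-membered with one oxygen atom. It stands on no atom whose bonds change: on each side it is next to N5, which on the right carries N1.

Lower means more negative or less positive, and a lower member is named only where the two differ by more than 1.0 kcal/mol; the structures of reactants and products were optimised once, at B3LYP-D3(BJ)/def2-SVP, and both levels use them; a reaction energy is, for both members, the difference between the reactant and the product, each at its lowest located minimum, left-hand side subtracted from right-hand side; what is compared throughout is the electronic reaction energy in the gas phase.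

At B3LYP-D3(BJ)/def2-SVP, 2.9 kcal/mol is computed as the reaction energy of the phenyl member, 0.0 kcal/mol as that of the 3-furyl member: a difference of 2.9 kcal/mol, and the 3-furyl member lies lower.

At B3LYP-D3(BJ)/def2-TZVP the phenyl member shows a reaction energy of 2.5 kcal/mol, the 3-furyl member one of 0.3 kcal/mol; the 3-furyl member's reaction energy is the lower of the two, by 2.2 kcal/mol.

Run the 3-furyl member's reaction forwards and the phenyl member's backwards, on paper: the energy of that exchange is the 3-furyl member's reaction energy less the phenyl member's.

On going from B3LYP-D3(BJ)/def2-SVP to B3LYP-D3(BJ)/def2-TZVP the reaction energy of the phenyl member shifts by -0.4 kcal/mol, the one of the 3-furyl member by +0.3 kcal/mol; the difference between the two changes by 0.7 kcal/mol, from -2.9 kcal/mol to -2.2 kcal/mol.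

From 391 reactions of this class 447 pairs were formed and counted: by size, reaction energies shift by 0.1 kcal/mol in the median and differences change by 0.1 kcal/mol; eight in ten differences change by no more than 0.3 kcal/mol; of 162 pairs with a lower member at B3LYP-D3(BJ)/def2-SVP, that member is still the lower at B3LYP-D3(BJ)/def2-TZVP in 153, the other one in none, and the call is too close in 9; this pair is one of the pairs counted for the class.

If a further pair from the class is to be judged, take the difference as it stands at B3LYP-D3(BJ)/def2-SVP and use that value at B3LYP-D3(BJ)/def2-TZVP: eight pairs out of ten stay within 0.3 kcal/mol; the lower member stays the lower in 153 of 162 pairs that can be ranked; in this class one reaction energy alone shifts no more than a difference changes: 0.1 kcal/mol against 0.1 kcal/mol in the median; what is measured is the change of level, not the error of either level.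

This pair's own difference changes by 0.7 kcal/mol between the two settings, outside the rule's 0.3 kcal/mol; and the 3-furyl member keeps the lower reaction energy from B3LYP-D3(BJ)/def2-SVP to B3LYP-D3(BJ)/def2-TZVP.

How often such an estimate holds was counted on some computed cases of the class; for further cases it may hold less often.

On the same geometries the more reliable ωB97M-V/def2-TZVP gives reaction energies of -3.1 kcal/mol for the phenyl member and -4.7 kcal/mol for the 3-furyl member. In electronic energy each step is therefore downhill, not uphill.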